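Which bonds have to be made and broken between the labelled atoms of `C/[N+:7]([CH2-:3])=[CH:2]/C#N.CC(=O)[C:8]#[CH:1]>>CC(=O)[C:8]1=[CH:1][CH2:3][N:7](C)[C@@H:2]1C#N`? Two bonds form, C2-C8 and C3-C1, and no bond of the drawing breaks outright. C8-C1 is a triple bond in the alkyne and drops to a double bond in the product, and C2-N7 drops from a double bond to a single bond. C3-N7 is drawn as a single bond on both sides.

As drawn, from left to right, this step is a 1,3-dipolar cycloaddition of an azomethine ylide to an alkyne.

What does the ylide bring to the step? In `[CH2-:3]/[N+:7](C)=[CH:2]\C#N` the reacting unit is a chain of three atoms, C3, N7 and C2, with N7 in the middle. C3 is a methylene end with two hydrogens and the formal negative charge. N7 carries the formal positive charge and a methyl group, and it is drawn with a double bond to C2. C2 bears one hydrogen and a cyano group. The two ends of the chain are therefore different as drawn.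

What does the alkyne bring? In `[CH:1]#[C:8]C(C)=O` the two reacting atoms are the carbons of the triple bond. C8 bears an acetyl group, and C1 is the terminal carbon, with one hydrogen. The two ends of this partner are different as well.

Which end meets which? The labels pair C2 with C8 and C3 with C1. C2-C8 therefore joins the carbon that bears the cyano group to the carbon that bears the acetyl group. C3-C1 joins the methylene end to the carbon that bears a hydrogen. The two carbons with these groups become neighbours in the product.

What stands at the end of the step? The product `CC(=O)[C:8]1=[CH:1][CH2:3][N:7](C)[C@@H:2]1C#N` holds a five-membered ring of four carbons and one nitrogen. Going round it, the atoms are C8, C1, C3, N7 and C2. The double bond between C8 and C1 lies in the ring, with the acetyl group on C8 and a hydrogen on C1. C3 is a ring methylene group. N7 keeps its methyl group and bears no formal charge. C2 bears its hydrogen and its cyano group, and it is a stereocentre, drawn with one configuration.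

How far a bond has come means the share that it has made of its change in Wiberg bond order between the path's two ends; energies are electronic, at B3LYP-D3(BJ)/def2-SVP, in the gas phase, counted from the complex of the two partners. This step's barrier is 4.1 kcal/mol and its reaction energy -64.8 kcal/mol. The saddle point in numbers: C2-C8 2.72 Å (bond order 0.12) and C3-C1 2.23 Å (bond order 0.30). There the two forming bonds have come 19% of their way on the mean; in its class, 123 steps computed alike, the median is 21% and eight of ten lie between 15% and 23%: this step lies inside that span. Halved at the median of their reaction energies, -67.2 kcal/mol, these steps show a median of 19% at the saddle points of the more downhill half and of 22% in the other half: in this class the bonds have come less far at the saddle points of the more downhill steps; this step is of the less downhill half. The 87 classes computed alike, cut in three by their median reaction energies: in the most downhill third (-107.9 kcal/mol to -31.5 kcal/mol) the classes' saddle points lie at a median of 27%, in the middle third at 39%, in the third at the uphill end (-9.5 kcal/mol to +39.7 kcal/mol) at 51%; this step's class, at -67.2 kcal/mol, is of the first third; for related steps textbooks know this direction, the more downhill the earlier the saddle point, as the Hammond postulate. In this step's class the bonds have come within 6 points of the class's median in eight of ten or more of the steps: so much to allow for on a next step of the class; less far the more downhill that next step is.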